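`FC(F)(F)c1cccc([C:5]2=[CH:3][C@H:8]([SiH3:4])[CH:9]=[CH:6]2)c1`

How far along its path does the saddle point of this step lie, and does the step go with its class?

As drawn, all the ring atoms that react stand in one five-membered carbon ring. C8 carries the silyl group and one hydrogen, and it is the one saturated carbon of that ring. Its two ring neighbours are C3 and C9, and each of these bears one hydrogen and no other group. C6, the next atom round from C9, also bears one hydrogen. C5 lies between C3 and C6 and has no hydrogen. It holds the aryl group, a phenyl ring with a trifluoromethyl group meta to the bond that joins it to C5. The trifluoromethyl group stands outside the reacting atoms, and the silicon, Si4, bears three hydrogens on both sides of the reaction.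

The reaction as drawn is `FC(F)(F)c1cccc([C:5]2=[CH:3][C@H:8]([SiH3:4])[CH:9]=[CH:6]2)c1>>FC(F)(F)c1cccc([C:5]2=[CH:6][C@@H:9]([SiH3:4])[CH:8]=[CH:3]2)c1`.

As drawn, from left to right, this step is a [1,5]-sigmatropic shift of a silyl group around a cyclopentadiene ring.

The reactant has its two ring double bonds at C5-C3 and C9-C6, with C8-C3 and C6-C5 drawn as single bonds. In this step Si4 passes from C8 to the neighbouring ring carbon C9. One new bond forms, Si4-C9, and one bond breaks, Si4-C8. The ring bonds answer to this move: C8-C3 rises to a double bond and C6-C5 rises to a double bond, whereas C9-C6 drops to a single bond and C5-C3 drops to a single bond.

In the product, C9 is the saturated ring carbon, with the silyl group and one hydrogen on it, and its ring neighbours are C6 and C8. C5 keeps the aryl group on both sides of the reaction. C6 now lies between C5 and the carbon that bears silicon, the place that C3 held in the reactant. Read atom by atom, the two drawn structures have one and the same connectivity, and the opposite stereo marks at C8 and C9 draw them as mirror images.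

At B3LYP-D3(BJ)/def2-SVP in the gas phase: electronic energies, counted from the minimum at the reactant end of the path; a bond's progress is the share made of its change in Wiberg bond order between the path's two ends. The step has a barrier of 14.2 kcal/mol and a reaction energy of +0.1 kcal/mol. At the saddle point Si4-C9 measures 2.16 Å (bond order 0.43) and Si4-C8 measures 2.16 Å (bond order 0.42). The 152 steps of its class, computed alike, have a median of 51% for how far the two forming and breaking bonds have come at the saddle point, and eight of ten lie between 49% and 54%; here it is 50% on the mean: this step lies at the lower edge of that span, within a point of its end. These steps split at their median reaction energy, +1.4 kcal/mol: the half with the lower reaction energies has its saddle points at a median of 50%, the other half at 52%: in this class the bonds have come less far at the saddle points of the steps with the lower reaction energies; this step is of the half with the lower reaction energies. Three classes computed alike, in the order of their median reaction energies, each with that median and with the median of how far the bonds have come at its saddle points: 123 steps of the kind a 1,3-dipolar cycloaddition of an azomethine ylide to an alkyne: -67.2 kcal/mol, 21%; 68 steps of the kind a [2+2] cycloaddition of two ketenes to a cyclobutane-1,3-dione: -27.8 kcal/mol, 39%; this step's own class, 152 steps: +1.4 kcal/mol, 51%. On a next step of this step's class allow for 3 points to either side of the class's median: eight of ten or more of its steps lie within that; less far the lower that next step's reaction energy.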